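Student: What has to happen to the bonds of this cation, `F/[CH:9]=[CH:7]/[CH+][C:1](c1ccccc1)=[CH2:3]>>F[C@@H:9]1[CH2:3][C+:1](c2ccccc2)C=[CH:7]1`, and how high is the barrier of the step?

Tutor: The bond to be made is C3-C9, between the two ends of the chain. C3-C1 drops to a single bond, and C7-C9 drops to a single bond. The step drawn here, read from left to right, is a 4 pi electrocyclic ring closure of a pentadienyl cation.

Now walk along the reactant from one end to the other. It is an open chain of five carbons, and the positive charge is drawn on the middle carbon, the one carbon of the chain without a label. That carbon bears one hydrogen and stands between C7 and C1. On one side of it lies the C7-C9 double bond. C7 bears one hydrogen, and C9, the chain end on that side, bears a fluorine atom and one hydrogen. The fluorine atom and the middle carbon are drawn trans across this double bond. On the other side lies the C3-C1 double bond. C1 bears a phenyl group, and C3 is a methylene end with its two hydrogens. The two atoms that have to meet are therefore a methylene end and a carbon carrying fluorine.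

In the product, C3-C9 closes a five-membered ring. C9 is now a ring carbon with its fluorine atom and one hydrogen, drawn in one configuration. C3 is a ring methylene, and C1 bears the phenyl group and the positive charge as drawn. The new double bond of the ring joins C7 to the unlabelled carbon.

Both barriers are electronic energies in the gas phase, counted from the reactant at its lowest located minimum, on geometries from B3LYP-D3(BJ)/def2-SVP. 7.3 kcal/mol at B3LYP-D3(BJ)/def2-SVP, 6.9 kcal/mol at ωB97M-V/def2-TZVP: this step's barrier moves by -0.4 kcal/mol between the two. Among the 87 steps of its class computed alike the median move is -2.1 kcal/mol; between -4.3 kcal/mol and -0.3 kcal/mol lie eight of ten: this step lies inside that span. Add the class's median to a barrier at B3LYP-D3(BJ)/def2-SVP: in eight of ten or more of these steps the sum lay within 2.2 kcal/mol of the barrier at ωB97M-V/def2-TZVP; on a next step of the class allow for as much. For this step too the sum came within the allowance: 5.2 kcal/mol, 1.7 kcal/mol from its barrier at ωB97M-V/def2-TZVP; without the median added the miss is 0.4 kcal/mol; this step is one of the 87 steps counted.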